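`C[c:9]1c(=O)o[cH:8][cH:1][cH:5]1.OC[C:6]#[CH:7]`

One group separates the two reactions: the methyl group on C9 of `C[c:9]1c(=O)o[cH:8][cH:1][cH:5]1` is exchanged for a trifluoromethyl group in `O=c1o[cH:8][cH:1][cH:5][c:9]1C(F)(F)F`. The partner in both is `OC[C:6]#[CH:7]`, and the step, drawn here for the methyl member, is `C[c:9]1c(=O)o[cH:8][cH:1][cH:5]1.OC[C:6]#[CH:7]>>C[C@@:9]12C(=O)O[C@@H:8]([CH:1]=[CH:5]1)[C:6](CO)=[CH:7]2`. Two bonds form, C9-C7 and C8-C6. The exchanged group sits directly on C9, an atom that gains a bond, and it stays on that atom in the product. C8, the other ring carbon that gains a bond, carries a hydrogen and is bonded to the ring oxygen. C7, the partner of C9, is the terminal carbon of the alkyne.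

This leaves three open questions. What does the exchange do to the barrier? Does it reach the new bond at C9 alone, or the new bond at C8 too? Where do the two transition states differ?

For the energies, energies are given in electronic energy at ωB97M-V/def2-TZVP//B3LYP-D3(BJ)/def2-SVP in the gas phase, unless something else is named, and a barrier is counted from the separated molecules. In the calculation, going from the trifluoromethyl member to the methyl member raises the barrier in electronic energy above the separated molecules at ωB97M-V/def2-TZVP//B3LYP-D3(BJ)/def2-SVP in the gas phase by 1.7 kcal/mol, from 20.0 kcal/mol to 21.7 kcal/mol.

Now the two transition states, where charges are IAO charges and bond orders are Wiberg bond orders in the IAO basis, at B3LYP-D3(BJ)/def2-SVP. How far along the path do they stand? The transition state is early in both members. The bond to ask about is C9-C7, the one at the atom bearing the group, and it is set beside C8-C6 within each member. For the methyl case, C8-C6 and C9-C7 are about equally far along at the transition state of the methyl member. The other case reads in the same terms: at the transition state of the trifluoromethyl member, C8-C6 and C9-C7 are about equally far along. Between the members, the two members are about the same in the share of its change in bond order that C9-C7 has made, the share of its change in bond order that C8-C6 has made and the charge on C6, all at the transition state.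

What of the atom that carries the exchanged group? In the calculation, the charge on C9 at the transition state of the methyl member, -0.02 e, is more positive than that at the transition state of the trifluoromethyl member, -0.11 e. The ring carbon bonded to oxygen and the terminal alkyne carbon come next. The optimised methyl structure has C8 with a charge of 0.09 e at the transition state of the methyl member and C7 with a charge of -0.21 e. The optimised trifluoromethyl structure has C8 with a charge of 0.11 e at the transition state of the trifluoromethyl member and C7 with a charge of -0.19 e.

Where does the step end? The products are `C[C@:9]12[CH:5]=[CH:1][C@H:8](OC1=O)[C:6](CO)=[CH:7]2` and `O=C1O[C@H:8]2[CH:1]=[CH:5][C@:9]1(C(F)(F)F)[CH:7]=[C:6]2CO`. In each, C5-C1 rises to a double bond, while C9-C5 and C1-C8 drop to single bonds and C6-C7 drops from a triple to a double bond. As computed, the reaction energy in electronic energy between the separate, relaxed molecules of the two sides at ωB97M-V/def2-TZVP//B3LYP-D3(BJ)/def2-SVP in the gas phase for the trifluoromethyl member, -42.2 kcal/mol, is lower than that for the methyl member, -40.1 kcal/mol.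

The geometry optimisations carry energies of their own, and there the barrier in electronic energy above the separated molecules at B3LYP-D3(BJ)/def2-SVP in the gas phase for the trifluoromethyl member, 15.0 kcal/mol, is lower than that for the methyl member, 17.9 kcal/mol.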